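Bonds to settle in `Fc1ccccc1[C:2]1=[C:3](C(F)(F)F)[C@@H:7]2CC[C@H:9]1[C:5]2=[O:4]>>[O+:4]#[C-:5].Fc1ccccc1[C:2]1=[CH:9]CC[CH:7]=[C:3]1C(F)(F)F`: C9-C5 and C7-C5 both break, and no two atoms that start apart end up joined. The reactant is a ketone, and its carbonyl carbon C5 carries nothing beyond O4, C7 and C9. That makes C5 a one-atom link between C7 and C9. Each of those two carbons bears one hydrogen, and a chain of two methylene groups joins them as a second link. The third link runs from C9 to C2, which bears an ortho-fluorophenyl group, then across a double bond to C3, which bears a trifluoromethyl group, and on to C7. Note for later: the aryl-bearing carbon is the neighbour of C9, and the trifluoromethyl-bearing carbon is the neighbour of C7. With both of its ring bonds gone, C5 leaves with O4 as carbon monoxide, drawn with a triple bond, positive at O4 and negative at C5. In the ring left behind, C9-C2 rises to a double bond, C3-C7 rises to a double bond, and C2-C3 drops to a single bond. The remaining product is a cyclic diene with six ring atoms. Of this reaction's class 33 reactions are computed by us and summarised on a card (the numbers of one class's reactions, counted together); each is, as drawn, a cheletropic loss of carbon monoxide from a cyclic ketone to a diene; these reactions all start from a 7-norbornenone with groups on both carbons of the double bond; they have 15 to 19 non-hydrogen atoms in all. A barrier counts from the minimum at the reactant end of the path; all energies are electronic, at ωB97M-V/def2-TZVP//B3LYP-D3(BJ)/def2-SVP in the gas phase. Half of the card's barriers lie under 38.1 kcal/mol, half over it; the middle eight tenths reach from 35.6 kcal/mol to 39.3 kcal/mol. The card checks itself: one member is left out and estimated by the median of the rest, and so each in turn; the mean miss is 1.2 kcal/mol, and for 82% of the members the estimate comes within two kcal/mol. Estimated from the other members alone, this reaction's barrier is 38.1 kcal/mol. Computed, this reaction's barrier comes to 38.3 kcal/mol. Held against the range that eight in ten of the card's barriers fill, this barrier lies inside it. By 0.2 kcal/mol the estimate is too low: a miss smaller than the card's mean error, 1.2 kcal/mol. The two breaking bonds go by length on the card: the shorter of each reaction with the shorter ones, the longer with the longer; at the saddle point, the shorter breaking bond (C9-C5 here): between 1.96 Å and 2.10 Å in eight of ten of the card's reactions, 2.05 Å by the card's estimate, 2.10 Å in the calculation; the longer breaking bond (C7-C5 here): between 2.11 Å and 2.27 Å in eight of ten of the card's reactions, 2.16 Å by the card's estimate, 2.12 Å in the calculation.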